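`C[N+:7]([C-:3](c1ccc(C(F)(F)F)cc1)[CH:5]=[CH2:6])=[CH2:9]>>C[N:7]1[C:3](c2ccc(C(F)(F)F)cc2)=[CH:5][CH2:6][CH2:9]1`

`C[N+:7]([C-:3](c1ccccc1F)[CH:5]=[CH2:6])=[CH2:9]>>C[N:7]1[C:3](c2ccccc2F)=[CH:5][CH2:6][CH2:9]1`

Taken from left to right as drawn, the one reaction is a 1,5-electrocyclisation of a C-vinyl azomethine ylide and so is the other.

Both the 4-(trifluoromethyl)phenyl member and the 2-fluorophenyl member are built on one chain of reacting atoms, running C6, C5, C3, N7, C9, and N7 carries a methyl group in each. On the left-hand side of each reaction stands an open chain: C6 is a methylene end double-bonded to C5, C5 is singly bonded to C3, C3 is singly bonded to N7, and N7 is double-bonded to C9, a second methylene end. N7 bears a formal positive charge and C3 a formal negative charge. On the right-hand side stands a neutral molecule with a five-membered ring. That ring is closed by one new bond, C9-C6, which the left-hand side lacks, in both reactions alike. N7-C9 drops to a single bond, C5-C6 drops to a single bond and C3-C5 rises to a double bond; no bond of the left-hand side is lost altogether. The one group that is changed is the aryl group on C3, an atom whose bonds change, and it stands there on both sides of each reaction. In the 4-(trifluoromethyl)phenyl member, the aryl ring carries a trifluoromethyl group on the carbon opposite the one bonded to C3. In the 2-fluorophenyl member, a fluorine atom stands on the carbon next to the one bonded to C3. Each of these two substituents lies off the reacting atoms, on the aryl ring.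

Neither the kind of energy nor the level changes: each number is an electronic reaction energy at B3LYP-D3(BJ)/def2-SVP; either member's reaction energy is a difference between the reactant and the product, each at its lowest located minimum: right-hand side less left-hand side; structures are not part of the comparison: reactants and products are the gas-phase ones in both media; lower means more negative or less positive, and a lower member is named only where the two differ by more than 1.0 kcal/mol.

In the gas phase the reaction energy of the 4-(trifluoromethyl)phenyl member is -38.0 kcal/mol and that of the 2-fluorophenyl member -36.6 kcal/mol; the 4-(trifluoromethyl)phenyl member's reaction energy is the lower of the two, by 1.4 kcal/mol.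

The 4-(trifluoromethyl)phenyl member has a reaction energy of -37.1 kcal/mol in a conductor-like polarizable continuum model of toluene, the 2-fluorophenyl member one of -36.1 kcal/mol: too close to call, the difference being 1.0 kcal/mol.

Run the 2-fluorophenyl member's reaction forwards and the 4-(trifluoromethyl)phenyl member's backwards, on paper: the energy of that exchange is the 2-fluorophenyl member's reaction energy less the 4-(trifluoromethyl)phenyl member's.

The shifts from the gas phase to the conductor-like model of toluene are +0.9 kcal/mol (the 4-(trifluoromethyl)phenyl member) and +0.5 kcal/mol (the 2-fluorophenyl member); the difference between the two changes by 0.4 kcal/mol, from +1.4 kcal/mol to +1.0 kcal/mol.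

The count for this class covers 122 pairs built from 78 reactions: a reaction energy shifts by 0.9 kcal/mol in the median, a difference by 0.4 kcal/mol (sizes only); eight in ten differences change by 0.7 kcal/mol at most; of 107 pairs with a lower member in the gas phase, that member is still the lower in the conductor-like model of toluene in 100, the other one in none, and the call is too close in 7; this pair is part of that count.

If the pair is a new one of this class, take the difference as it stands in the gas phase and use that value in the conductor-like model of toluene: eight pairs out of ten stay within 0.7 kcal/mol; the lower member stays the lower in 100 of 107 pairs that can be ranked; single reaction energies are shifted at least twice as much, 0.9 kcal/mol against 0.4 kcal/mol in the median; agreement between the two settings is counted; the accuracy of the continuum model is a separate matter.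

This pair's own difference changes by 0.4 kcal/mol between the two settings, within the rule's 0.7 kcal/mol; the ranking that can be given in the gas phase, with the 4-(trifluoromethyl)phenyl member lower, is too close to call in the conductor-like model of toluene.

How often such an estimate holds was counted on some computed cases of the class; for further cases it may hold less often.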